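`CC(=O)Oc1cccc([C:2]#[N+:6][S-:7])c1.CO[CH:9]=[CH2:1]>>CO[C@@H:9]1[C:2](c2cccc(OC(C)=O)c2)=[N:6][S:7][CH2:1]1`

`CC(=O)Oc1cccc([C:2]#[N+:6][S-:7])c1.C[CH:9]=[CH2:1]>>CC(=O)Oc1cccc([C:2]2=[N:6][S:7][CH2:1][C@@H:9]2C)c1`

The pair shown is made of two reactions of a single class: from left to right as drawn, a 1,3-dipolar cycloaddition of a nitrile sulfide to an alkene each time.

Same in both, the methoxy member and the methyl member: one partner on the left-hand side is the identical nitrile sulfide, an aryl ring carrying the acetate ester on one ring carbon and, meta to it, the chain of C2, N6 and S7. C2 is triple-bonded to N6, N6 carries a formal plus charge and S7 a formal minus charge. The other partner is an alkene, with C9 double-bonded to C1, and C1 is a methylene end. The right-hand side is a single molecule built on a five-membered ring. Its ring atoms are C9, C2, N6, S7 and C1, and the aryl ring stands on C2.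

Two bonds are new on the right-hand side, in both members: C2-C9 forms and S7-C1 forms. No link between two atoms is gone outright. C2-N6 is drawn triple on the left-hand side and double on the right-hand side, and C9-C1 drops to a single bond. The formal charges on N6 and S7 are gone as well.

The one group that is changed: the methoxy member has a methoxy group where the methyl member has a methyl group. On both sides that group sits directly on C9, an atom whose bonds change. On the left-hand side C9 is an alkene carbon, and on the right-hand side it is the ring carbon bonded to C2 and C1.

Right-hand side less left-hand side, taken between the separate, relaxed molecules of the two sides: that is either member's reaction energy; at neither level is a structure relaxed again: reactants and products stand as optimised at B3LYP-D3(BJ)/def2-SVP; which member has the lower, that is the more negative, reaction energy is said only for differences above 1.0 kcal/mol; the reaction energies compared are electronic ones, for the gas phase. The methoxy member has a reaction energy of -42.4 kcal/mol at M06-2X/def2-TZVP, the methyl member one of -48.1 kcal/mol, so that the methyl member lies 5.7 kcal/mol lower. The methoxy member's reaction energy at ωB97M-V/def2-TZVP amounts to -48.6 kcal/mol, the methyl member's to -53.9 kcal/mol, so that the methyl member lies 5.3 kcal/mol lower. The difference, the methyl member's reaction energy less the methoxy member's, is what a formal exchange would cost or give: the methyl member's reaction forwards together with the methoxy member's backwards. On going from M06-2X/def2-TZVP to ωB97M-V/def2-TZVP the reaction energy of the methoxy member shifts by -6.2 kcal/mol, the one of the methyl member by -5.8 kcal/mol; with its sign, the difference is -5.7 kcal/mol before and -5.3 kcal/mol after the change, 0.4 kcal/mol apart. For 1,131 pairs from 621 reactions of the class, the median shift of a reaction energy is 6.0 kcal/mol in size, the median change of a difference 0.4 kcal/mol; eight in ten differences change by 0.8 kcal/mol or less; for the 890 pairs that can be ranked at M06-2X/def2-TZVP, the ranking at ωB97M-V/def2-TZVP is the same in 823, reversed in none and too close to call in 67; that count includes this pair. On a further pair from this class, take the difference as it stands at M06-2X/def2-TZVP and use that value at ωB97M-V/def2-TZVP: eight pairs out of ten stay within 0.8 kcal/mol; the ranking is kept in 823 of 890 ranked pairs; single reaction energies are shifted at least twice as much, 6.0 kcal/mol against 0.4 kcal/mol in the median; whether either level is right in itself, these counts do not say. In this pair the difference changes by 0.4 kcal/mol, within the rule's 0.8 kcal/mol; and the methyl member keeps the lower reaction energy from M06-2X/def2-TZVP to ωB97M-V/def2-TZVP.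

How often such an estimate holds was counted on some computed cases of the class; for further cases it may hold less often.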